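Which bonds are new and which are gone in the step `[CH:7]#[N+:5][CH2-:2].COc1cccc([C:3]#[CH:6])c1>>COc1cccc([C:3]2=[CH:6][CH2:2][N:5]=[CH:7]2)c1`, and what does each molecule bring to it?

The alkyne carbon C3 carries a benzene ring, and that ring has a methoxy group meta to the alkyne; the other alkyne carbon, C6, is the terminal one and carries one hydrogen. On the other partner, C7 carries one hydrogen and C2 is a methylene end with two. As drawn, from left to right, this step is a 1,3-dipolar cycloaddition of a nitrile ylide to an alkyne.

The nitrile ylide `[CH:7]#[N+:5][CH2-:2]` is an open chain of three heavy atoms whose two ends, C7 and C2, are the atoms that react; a formal positive charge stands on the central N5 and a formal negative charge on C2. The alkyne `COc1cccc([C:3]#[CH:6])c1` holds its triple bond in C3-C6. The product `COc1cccc([C:3]2=[CH:6][CH2:2][N:5]=[CH:7]2)c1` is one neutral molecule with a five-membered ring that contains one nitrogen. C7-C3 forms, joining the hydrogen-bearing end of the ylide to the alkyne carbon with the benzene ring. C2-C6 forms, joining the methylene end to the terminal alkyne carbon. As drawn, no bond breaks. C3-C6 drops to a double bond, and the carbon-nitrogen triple bond of the ylide is drawn as a double bond in the ring. The product side shows no formal charge on N5 or C2.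

Throughout this class two molecules become one; everything here is at B3LYP-D3(BJ)/def2-SVP in the gas phase, the geometries and harmonic frequencies too; each reaction energy is the difference between the separate, relaxed molecules of the two sides: what the product side has, less what the reactant side has; each species counts as an ideal gas at 1 atm, 298.15 K. For this step the calculation gives a reaction energy of -91.8 kcal/mol in electronic energy and of -73.1 kcal/mol in free energy: its correction is +18.7 kcal/mol. The entropy term alone comes to +14.0 kcal/mol: the product is one molecule where two moved and turned freely, and that motion is now vibration; zero-point energy and thermal enthalpy make up the other +4.7 kcal/mol of the correction. Over 22,021 computed steps of every class in which two molecules become one (up to 28 non-hydrogen atoms), the median of the corrections is +18.1 kcal/mol and four in five fall between +16.1 kcal/mol and +19.7 kcal/mol; where no class is known, add 18.1 kcal/mol to the electronic reaction energy and keep a margin of 2.0 kcal/mol. That margin comes from the classes counted, most of them cycloadditions, and does not hold for every class: many steps that join two molecules add only about 15 kcal/mol. The 296 steps counted for this class have their median correction at +19.5 kcal/mol, and four in five of the corrections lie between +18.7 kcal/mol and +20.5 kcal/mol; this step's own correction lies at the lower end of that range. With the class known, add 19.5 kcal/mol to a further step's electronic reaction energy to get the one in free energy, with a margin of 1.0 kcal/mol, as far as that range reaches from the median; the margins told here describe the correction's spread, not the reaction energy's accuracy. Worked on this step, the rule by the count of molecules gives -73.7 kcal/mol; computed: -73.1 kcal/mol; 0.6 kcal/mol apart, inside the count's margin of 2.0 kcal/mol. The class's rule, worked likewise: -91.8 kcal/mol plus 19.5 kcal/mol gives -72.3 kcal/mol, 0.8 kcal/mol from the computed -73.1 kcal/mol, inside the class's margin of 1.0 kcal/mol; on this step the rule by the count of molecules is the closer of the two.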